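A: Bonds to make and break, read off the drawing: `Br/[CH:3]=[CH:7]\[CH2:5][N:6]=[N+:8]=[N-:4]>>Br[C@H:3]([N:4]=[N+:8]=[N-:6])[CH:7]=[CH2:5]`. N4-C3 forms and N6-C5 breaks.

B: Which groups sit on the reacting atoms?

A: C3 bears the bromine and one hydrogen, and in the reactant it is a carbon of the double bond. C5 is the methylene carbon that holds N6. N4 is the terminal nitrogen of the azide group. In the product, the bromine and N4 share C3, and C7 and C5 form a vinyl end.

A: As drawn, from left to right, this step is a [3,3]-sigmatropic shift of an allylic azide (Winstein rearrangement).

B: What about the bonds between those ends?

A: C7-C3 drops to a single bond and C5-C7 rises to a double bond. The three nitrogens N4, N8 and N6 are drawn with two double bonds on either side of the arrow.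

B: Does the path pass through an intermediate, or do the bonds change in a single event?

A: The path has a single stage.

B: How long are N4-C3 and N6-C5 at the saddle point?

A: The optimised saddle point, a structure with a single imaginary frequency of 358i cm-1, has 2.11 Å for N4-C3 and 2.13 Å for N6-C5 at the transition state.

B: Those are distances. By bond order is meant the Wiberg bond order in the IAO basis, by charge the IAO charge, at B3LYP-D3(BJ)/def2-SVP. How far has each bond come?

A: N4-C3 has made 35% of its change in bond order at the transition state, and N6-C5 has made 63% of its change in bond order. As for the sequence, along the path N4-C3 lags behind N6-C5.

B: Where does that place the saddle point between reactant and product?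

A: The two forming and breaking bonds have made 49% of their change in bond order on average at the transition state, and the saddle point is central.

B: The nitrogen chain is drawn alike on both sides. What does the computed structure have there?

A: The saddle point carries an N4-N8 bond order of 1.89 at the transition state and an N8-N6 bond order of 1.91.

B: Which end nitrogen takes up charge on the way there?

A: N4 carries -0.18 e on N4 at the reactant end of the path and -0.29 e on N4 at the transition state. N6 carries -0.30 e on N6 at the reactant end of the path and -0.28 e on N6 at the transition state.

B: Now the energy. How high is the climb?

A: Unless something else is named, an energy here is an electronic energy at PBE0-D3(BJ)/def2-TZVP on geometries from B3LYP-D3(BJ)/def2-SVP in the gas phase and a barrier is counted from the reactant at its lowest located minimum. The calculation gives a barrier of 29.5 kcal/mol above the reactant at its lowest located minimum, in electronic energy at PBE0-D3(BJ)/def2-TZVP//B3LYP-D3(BJ)/def2-SVP in the gas phase.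

B: And where does the step end?

A: It ends with a reaction energy that comes to -0.2 kcal/mol between the reactant and the product, each at its lowest located minimum, in electronic energy at PBE0-D3(BJ)/def2-TZVP//B3LYP-D3(BJ)/def2-SVP in the gas phase.

B: Does the medium change the barrier?

A: The barrier, counted from the reactant at its lowest located minimum, falls by 1.6 kcal/mol on the way from the gas phase into the SMD (solvation model based on density) continuum model of acetonitrile, at B3LYP-D3(BJ)/def2-SVP, in electronic energy.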